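`CCC[C:7]#[N+:3][S-:6].CS[CH:2]=[CH2:1]`

Look at what is drawn. One partner is `CCC[C:7]#[N+:3][S-:6]`, with a chain of three carbons on C7, then N3, then S6. The other partner has a carbon-carbon double bond, C2 to C1. C1 is a bare methylene end, and C2 carries one hydrogen and a sulfur. Which bonds must form? C7-C2 and S6-C1 are the two new bonds, C2-C1 drops to a single bond, and C7-N3 drops from a triple to a double bond. For the methylthio member you end up with `CCC[C:7]1=[N:3][S:6][CH2:1][C@@H:2]1SC`, a product with a five-membered ring.

So what have we changed? One thing: the alkyl group on that sulfur. The methylthio member starts from `[CH2:1]=[CH:2]SC`, and the ethylthio member starts from `[CH2:1]=[CH:2]SCC`. Where does the change sit? C2 gains a bond, its sulfur does not, and the alkyl group sits on that sulfur.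

What would you predict from the structures alone? The forecaster reasoned that the alkyl group acts on the alkene only through the sulfur. It thought ethyl only marginally more donating than methyl. It expected the extra carbon of ethyl to rotate away from the approaching dipole. It also reasoned that the gas phase offered no solvation to amplify so small a change. The forecaster expected the two barriers to come out about the same with a very small gap between them.

Before any energy, the ground rules: barriers are counted from the separated molecules; unless something else is named they are given in electronic energy, in the gas phase, at ωB97M-V/def2-TZVP//B3LYP-D3(BJ)/def2-SVP. The blind forecast that the two barriers would come out about the same does not hold: the barrier in electronic energy above the separated molecules at ωB97M-V/def2-TZVP//B3LYP-D3(BJ)/def2-SVP in the gas phase for the ethylthio member, 9.5 kcal/mol, is lower than that for the methylthio member, 10.9 kcal/mol. On the size of the gap, the blind forecast of 0.3 kcal/mol for the gap between the two barriers in electronic energy above the separated molecules at ωB97M-V/def2-TZVP//B3LYP-D3(BJ)/def2-SVP in the gas phase came out 1.1 kcal/mol too small. What does the extra carbon do to the barrier? The barrier in electronic energy above the separated molecules at ωB97M-V/def2-TZVP//B3LYP-D3(BJ)/def2-SVP in the gas phase of the ethylthio member lies 1.4 kcal/mol below that of the methylthio member.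

Now turn to the transition states, one member at a time. A word on terms: by bond order is meant the Wiberg bond order in the IAO basis, by charge the IAO charge, at B3LYP-D3(BJ)/def2-SVP. Start with C7-C2, the new bond on the carbon that bears the sulfur. Then ask about S6-C1, the new bond at the methylene end. What do you find for the methyl group? C7-C2 and S6-C1 are about equally far along at the transition state of the methylthio member. And for the ethyl group? C7-C2 and S6-C1 are about equally far along at the transition state of the ethylthio member. Where on the path do these structures stand? The transition state is early in both members.

Set the two structures side by side, bond by bond and atom by atom: the two members are about the same in the share of its change in bond order that C7-C2 has made, the share of its change in bond order that S6-C1 has made, the charge on C7, the charge on S6, the charge on C2 and the charge on C1, all at the transition state. Where does the step end? The reaction energy in electronic energy between the separate, relaxed molecules of the two sides at ωB97M-V/def2-TZVP//B3LYP-D3(BJ)/def2-SVP in the gas phase for the methylthio member, -48.8 kcal/mol, and that for the ethylthio member, -49.2 kcal/mol, are about the same.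

One more pair of barriers comes from the method that produced the geometries. The barrier in electronic energy above the separated molecules at B3LYP-D3(BJ)/def2-SVP in the gas phase for the ethylthio member, 3.4 kcal/mol, is lower than that for the methylthio member, 5.6 kcal/mol.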